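`C/[CH:2]=[C:9](/O)N[NH:5][CH:1]=O`

Bonds to sort out in this one: C1-C2, N5-C9, N5-C1 and C9-C2, all in `C/[CH:2]=[C:9](/O)N[NH:5][CH:1]=O>>C[CH:2]([CH:1]=O)[C:9]1(O)N[NH:5]1`. This step is classed by the bonds that change in it: a carbon-carbon bond forms, a carbon-nitrogen bond forms, a carbon-nitrogen bond breaks and a carbon-carbon double bond becomes a single bond; the other members are steps that start from one molecule, taken from two public data sets and computed anew, that share this pattern. Of a structure only the changing bonds, and which of them have an atom in common, decide on membership; 10 non-hydrogen atoms is the largest member's size. Notes on the drawing, for later me. The reactant is one open chain. C2 carries a methyl group and one hydrogen, and it is double-bonded to C9. C9 carries a hydroxyl group and an unlabelled nitrogen, and that nitrogen is bonded to N5. N5 carries one hydrogen and the formyl carbon C1, which has its own hydrogen and a double bond to oxygen. Now the changes. N5-C1 breaks, and that takes the formyl group off the nitrogen. C1-C2 forms, giving the formyl group a carbon partner. N5-C9 forms, so C9 is bonded to both nitrogens. C9-C2 drops to a single bond. At the saddle point the reacting atoms C1, C2, C9 and N5 form a ring of four atoms. What is new in the product is a three-membered ring made of C9, N5 and the unlabelled nitrogen, with the hydroxyl group on C9. C2 now bears the methyl group, one hydrogen, the formyl group and C9. The two barriers are taken from the minimum at the reactant end of the path; one level serves throughout, B3LYP-D3(BJ)/def2-SVP in the gas phase, for geometries and harmonic frequencies too; in this class one molecule passes through the saddle point. Zero-point energy is what a molecule's vibrations keep at absolute zero; a barrier takes in its change from starting point to saddle point. For this step the calculation gives 70.0 kcal/mol in electronic energy and 68.6 kcal/mol with zero-point energy: its correction is -1.4 kcal/mol. Counted over 180 of the class's steps, the correction has a median of -2.0 kcal/mol; the middle four fifths reach from -3.8 kcal/mol to -1.2 kcal/mol; the step told here lies inside that range. With 2.0 kcal/mol taken off, the electronic barrier met the barrier with zero-point energy within 1.8 kcal/mol in at least four of five counted steps; the same serves for a further step of the class. Here: 68.0 kcal/mol with the median correction, 68.6 kcal/mol by the calculation: 0.6 kcal/mol apart, inside the margin.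

How often such an estimate holds was counted on some computed cases of the class; for further cases it may hold less often.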